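How high is the barrier when the methylamino nitrogen moves from one carbon to the other, and how close does a forecast made from the structures alone come?

Let's take that in order, beginning with what the forecaster had in hand. It could see the structures, the bonds that change, the level and the medium; it could see no number from the calculation. So let's look at the same drawing: `CC(C)/[C:3](C)=[N:4]\[C:8](=O)[NH:9]C>>CC(C)[C:3](C)([N:4]=[C:8]=O)[NH:9]C`.

Read it from left to right. In the reactant, C3 carries a methyl group and an isopropyl group and is doubly bonded to N4. N4 is bonded to C8, and C8 carries the carbonyl oxygen and N9, which bears a methyl group and a hydrogen. In the product, N9 sits on C3, and C8 has become the central carbon of an isocyanate group. So N9-C3 forms and N9-C8 breaks, while C3-N4 drops to a single bond and C8-N4 rises to a double bond. Both the forming and the breaking bond end on N9.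

The forecaster pictured a ring of four atoms, N9, C3, N4 and C8, with N9 bending toward C3. The forecaster reasoned that N9 would lose its conjugation with the carbonyl group. It argued that this loss and the four-membered geometry would push the barrier up, and that the nucleophilicity of N9 and the new isocyanate group would work against them. The forecaster expected a limited stretch in the short amide-type bond N9-C8. N9-C3 should still be short of closure, and addition to the carbon-nitrogen double bond should be under way by that point. The forecaster judged that bond making and bond breaking would be comparably developed and that the thermochemistry would be balanced. It concluded that the transition state would be central.

Now we can turn to the energies. What follows is electronic energy at ωB97M-V/def2-TZVP on geometries from B3LYP-D3(BJ)/def2-SVP in the gas phase wherever nothing else is named, with each barrier counted from the minimum at the reactant end of the path. Between the two ends, the calculation sets out a reaction energy in electronic energy between the minima at the two ends of the path at ωB97M-V/def2-TZVP//B3LYP-D3(BJ)/def2-SVP in the gas phase that comes to 5.5 kcal/mol. At this level, the step is more uphill than the forecaster's guess of balanced thermochemistry. The climb itself comes out as a 43.0 kcal/mol barrier in electronic energy above the minimum at the reactant end of the path at ωB97M-V/def2-TZVP//B3LYP-D3(BJ)/def2-SVP in the gas phase. The blind forecast of 37.0 kcal/mol for the barrier in electronic energy above the minimum at the reactant end of the path at ωB97M-V/def2-TZVP//B3LYP-D3(BJ)/def2-SVP in the gas phase lies 6.0 kcal/mol under the calculated value.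

Next, the lengths, taking the bond that must break. It opens with an N9-C8 distance of 1.37 Å at the reactant end of the path. Next comes an N9-C8 distance of 1.55 Å at the transition state. The forecast of 1.65 Å for N9-C8 is 0.10 Å longer than the calculated value and counts as a hit.

The new bond has to reach an N9-C3 distance of 1.45 Å at the product end of the path. The computed value on the way there is an N9-C3 distance of 2.02 Å at the transition state. The forecast of 1.95 Å for N9-C3 is 0.07 Å shorter than the calculated value and counts as a hit.

Lengths are one measure, and bond orders give us another. The bond orders are of Wiberg's kind, in the IAO basis and the charges are IAO charges, at B3LYP-D3(BJ)/def2-SVP. For the two bonds on N9, the optimised structure has N9-C3 with a bond order of 0.43 at the transition state and N9-C8 with a bond order of 0.81. Around N4 there are C3-N4 with a bond order of 1.29 and C8-N4 with a bond order of 1.37.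

What does the motion across the barrier look like? The path crosses a saddle with a single imaginary frequency of 312i cm-1. Of the stretching of the two forming and breaking bonds in the imaginary mode, N9-C3 makes up 96%, and of the stretching of the two forming and breaking bonds in the imaginary mode, N9-C8 makes up 4%.

How far have the bonds come? N9-C3 has covered 41% of the way to its product bond order at the transition state, and N9-C8 has covered 32% of the way to its product bond order. The two forming and breaking bonds have made 37% of their change in bond order on average, with a synchronicity of 0.88 at the transition state. Along the path the bonds change in one stage. The blind forecast that the transition state would be central does not hold: this is an early transition state.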